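Start with the groups around the ring in this reaction: `N#CC[C:7]1=[CH:3][CH2:1][C:5](=O)[O:8][C@H:9]1c1ccccc1>>N#CC/[C:7]([CH:3]=[CH2:1])=[CH:9]\c1ccccc1.O=[C:5]=[O:8]`. What stands where? C9 carries a phenyl group and one hydrogen, and it is bonded to the ring oxygen O8. Next to it, C7 carries a methylene group that ends in a cyano group, and C7 is doubly bonded to C3. C3 bears one hydrogen and is joined to C1, a ring methylene. C1 is bonded to C5, the carbonyl carbon, and C5 is bonded in turn to O8, so you are looking at a cyclic ester with six ring atoms.

Now look at the other side of the arrow. What has come out of the ring? You find two molecules there, `[CH2:1]=[CH:3]/[C:7](=[CH:9]/c1ccccc1)CC#N` and `O=[C:5]=[O:8]`. Carbon dioxide holds C5, O8 and the carbonyl oxygen. The other fragment holds C1, C3, C7 and C9 as an open chain of four carbons, a diene.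

So which bonds must break? Two of them: C1-C5 and C9-O8. These are the two ring bonds that tie C5 and O8 to the carbon chain. What happens to the chain? Count its double bonds: the ring as drawn has one between carbons, and the diene has two. C1-C3 rises to a double bond, C7-C9 rises to a double bond, and C3-C7 drops to a single bond. O8-C5 rises to a double bond, which gives carbon dioxide its second carbon-oxygen double bond. In the diene, the phenyl group stands on the end carbon C9, the cyano-bearing methylene stands on C7, and C1 is a methylene end. C9 is no longer a stereocentre. All six changes belong to the same step.

How high is the saddle point that links these two ends of the path? Each number in a solvent rests on single points at the gas-phase geometries, in electronic energy at B3LYP-D3(BJ)/def2-SVP, and is set against the gas phase; the barrier is counted from the minimum at the reactant end of the path; up to 0.5 kcal/mol counts as about the same. For this fragmentation, the calculation gives a barrier of 33.8 kcal/mol in the gas phase. For acetonitrile, the conductor-like model lowers the barrier by 2.1 kcal/mol; SMD lowers it by 1.4 kcal/mol. For toluene, the conductor-like model lowers the barrier by 1.0 kcal/mol; SMD lowers it by 0.8 kcal/mol. Acetonitrile leaves the barrier 1.1 kcal/mol below where toluene leaves it, both in the conductor-like model. Charges are IAO charges. The labelled atoms are the ring atoms C1, C3, C5, C7, O8 and C9 as drawn: at them C1-C5 and C9-O8 break, C1-C3, C7-C9 and O8-C5 rise to double bonds, and C3-C7 drops to a single bond. The labelled atoms bear about as much charge, whatever its sign, at the transition state as at the reactant end of the path. Of every 100 steps computed alike whose labelled atoms bear about as much charge, signs aside, at the transition state, acetonitrile in the conductor-like model lowers the barrier in 46, leaves it about the same in 36 and raises it in 18: this step is one of the 46 with the lower barrier; in SMD acetonitrile lowers this step's barrier. B3LYP-D3(BJ)/def2-SVP puts this step's gas-phase barrier too low: on the same geometries ωB97M-V/def2-TZVP gives 40.9 kcal/mol.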